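The forecaster thought first of the small molecule on the left, which it judged stiff and reluctant to bond. The step as drawn is `[N-:4]=[N+:9]=[O:5].COC(=O)C[C:3]#[C:7]C>>COC(=O)C[c:3]1[n:4][n:9][o:5][c:7]1C`. As drawn, from left to right, this step is a 1,3-dipolar cycloaddition of nitrous oxide to an alkyne. Partner A is `[N-:4]=[N+:9]=[O:5]`, which bears N4, O5 and N9, and partner B is `C[C:7]#[C:3]CC(=O)OC`, which bears C3 and C7.

Read the drawing from the labels. Partner A is a chain of three atoms, with N9 in the middle, N4 at one end and O5 at the other. Partner B has a triple bond between C3 and C7. C3 carries a methylene with the ester group on it, and C7 carries a methyl group. Two bonds form, O5-C7 and N4-C3, and these close a five-membered ring of N4, N9, O5, C7 and C3.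

The forecaster reasoned that the chain of partner A had little charge available for bonding. It expected bending that chain toward the ring to cost a great deal before any bonding return set in. The forecaster thought neither group on partner B would lower the barrier much, since the ester group stood one carbon away from the triple bond and the methyl group would be a weak donor. The forecaster reasoned that joining two molecules would cost freedom of movement on top of that, and it guessed the barrier from those costs.

The forecaster judged the nitrogen end of the chain to be the softer and more nucleophilic one, but was probably mistaken on the second count, as the nucleophilic end of nitrous oxide is usually taken to be the oxygen. It expected the ester side to make C3 the poorer carbon in electrons, which is probably also mistaken, as a pull from that side tends to leave the far carbon, C7, the poorer. On the forecaster's premises, pairing N4 with C3 should give the leading bond, and N4-C3 was expected to be the shorter distance at the transition state. The forecaster thought the oxygen end poorly polarizable and, on the same probably mistaken view of the triple bond, C7 the richer carbon in electrons. O5-C7 was expected to lag and stay the longer distance. The forecaster reasoned that the stiff chain would force heavy reorganization before the crossing. The forecaster concluded that the transition state would be central rather than early.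

Now to the calculation. The saddle point has a single imaginary frequency of 441i cm-1, and the path has a single stage.

What does the climb cost? Unless the sentence names something else, read every energy as free energy (harmonic, 1 atm) at ωB97M-V/def2-TZVP on geometries from B3LYP-D3(BJ)/def2-SVP in the gas phase and every barrier as measured from the separated molecules. Splitting the climb into bending and bonding helps a chemist see where the energy goes. The 29.1 kcal/mol of electronic energy to distort partner A, the 10.3 kcal/mol of electronic energy to distort partner B and the electronic interaction energy of -16.7 kcal/mol between them add up to the barrier of 22.7 kcal/mol in electronic energy above the separated molecules at B3LYP-D3(BJ)/def2-SVP in the gas phase. On the free-energy side the calculation has a barrier that comes to 39.9 kcal/mol in free energy (harmonic, 1 atm) above the separated molecules at ωB97M-V/def2-TZVP//B3LYP-D3(BJ)/def2-SVP in the gas phase. The blind forecast of 44.0 kcal/mol for the barrier in free energy (harmonic, 1 atm) above the separated molecules at ωB97M-V/def2-TZVP//B3LYP-D3(BJ)/def2-SVP in the gas phase lies 4.1 kcal/mol over the calculated value. Over the whole step the calculation has a reaction energy of -32.7 kcal/mol in free energy (harmonic, 1 atm) between the separate, relaxed molecules of the two sides at ωB97M-V/def2-TZVP//B3LYP-D3(BJ)/def2-SVP in the gas phase.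

Next come the new contacts at the saddle point. The oxygen side of the ring closure shows an O5-C7 distance of 2.19 Å at the transition state, and the path ends with an O5-C7 distance of 1.33 Å at the product end of the path. The blind forecast of 2.35 Å for O5-C7 at the transition state is 0.16 Å longer than the calculated value. On the nitrogen side the optimised structure has an N4-C3 distance of 2.05 Å, with an N4-C3 distance of 1.38 Å at the product end of the path to finish. The blind forecast of 2.15 Å for N4-C3 at the transition state is 0.10 Å longer than the calculated value and counts as a hit.

A chemist also wants to see the bonding in the electrons. By bond order is meant the Wiberg bond order in the IAO basis, by charge the IAO charge, at B3LYP-D3(BJ)/def2-SVP. The two new contacts show an O5-C7 bond order of 0.25 at the transition state and an N4-C3 bond order of 0.36. Among the bonds already present, the structure has an O5-N9 bond order of 1.43, an N9-N4 bond order of 2.13 and a C7-C3 bond order of 2.42. Turning to the orbitals, the gap from the HOMO of partner A to the LUMO of partner B at B3LYP-D3(BJ)/def2-SVP, 9.5 eV, is larger than the gap from the HOMO of partner B to the LUMO of partner A at B3LYP-D3(BJ)/def2-SVP, 6.4 eV. Between the two molecules, partner A has taken up 0.12 e of charge at the transition state, and partner B has given up 0.12 e of charge at the transition state.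

How far along is the whole structure? The calculation also gives a synchronicity of 0.85 at the transition state. O5-C7 stands at 21% of its change in bond order at the transition state, and N4-C3 stands at 29% of its change in bond order. On average the two forming bonds stand at 25% of their change in bond order. The blind forecast that the transition state would be central does not hold: the transition state is early.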